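The bond to be made and the bonds to be broken are read off `C(COC(=O)N(c1c(cc(S(=O)(N2C[C@H](c3ccccc3)NC2=O)=O)c[c:9]1)CC)C[CH:5]=[CH2:6])CC>>S(=O)(N1C(=O)N[C@@H](c2ccccc2)C1)(=O)c1cc(c2[c:9](c1)[C@@H:5](CN2C(=O)OCCCC)[CH2:6])CC`: C5-C9 forms, and none breaks. C6-C5 drops to a single bond. In kind, the step is an attack of an aryl radical on an allyl group that closes a five-membered ring. C9 is the radical carbon in the benzene ring of the reactant, and it stands next to the ring carbon that carries the nitrogen. That nitrogen bears the butoxycarbonyl group and the allyl chain, whose inner alkene carbon is C5 and whose terminal methylene is C6. The other neighbour of the nitrogen-bearing ring carbon carries an ethyl group, and the sulfonyl group stands para to the nitrogen. In the product, C5 is bonded to C9 and carries C6 as a methylene radical, and the new ring is fused to the benzene ring. Now the questions: how far apart are C5 and C9 in the transition structure, and how does C6-C5 there compare with the double bond and the single bond as drawn? The calculation shows C5-C9 measuring 2.31 Å in the transition state, beside C6-C5 at 1.34 Å in the transition state. The drawn double bond shows C6-C5 of length 1.32 Å in the path's first minimum, and the drawn single bond a C6-C5 distance of 1.48 Å at the path's product end. The new ring bond shows C5-C9 measuring 1.52 Å at the end of the path. How high does the barrier lie, and where does the step finish? The origin of the energies and structures is OrbMol v2, which is a neural network potential. Here barriers start from the reactant-side minimum, as gas-phase electronic energy. For this ring closure the computation yields a barrier that comes to 2.8 kcal/mol. Next comes a -35.3 kcal/mol reaction energy from the first minimum to the last. The path was followed from one initial conformer. The potential approximates ωB97M-V in def2-TZVPD.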